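Start, as you always do, with the bonds. In `[H]/[N:5]=[N:2]/[CH2:1][C:4](C)(N)[CH:6](C)C` two bonds break, C6-H6 and C4-C1, and one bond forms, N5-H6. Look at what stays behind. C4-C6 rises to a double bond, C1-N2 rises to a double bond, and N5-N2 drops to a single bond. The whole change is `[H]/[N:5]=[N:2]/[CH2:1][C:4](C)(N)[CH:6](C)C>>C[C:6](C)=[C:4](C)N.[NH2:5][N:2]=[CH2:1]`: one molecule goes in, and `CC(C)=C(C)N` and `C=NN` come out.

How do these atoms find each other? Follow the chain in the drawing: H6 sits on C6, C6 is joined to C4, C4 to C1, C1 to N2, N2 to N5. At the saddle point the reacting atoms form a ring of six atoms, closed by H6 between C6 and N5.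

The saddle point and the minima on both sides were optimised at B3LYP-D3(BJ)/def2-SVP, and every other level named below is a single point on those structures. Now the open questions. How high is the barrier? How does the number differ when you ask another level about the very same structures? What does the dispersion term contribute?

You need a convention before any energy is spoken: unless something else is named, an energy here is an electronic energy at B3LYP-D3(BJ)/def2-SVP in the gas phase, and a barrier is counted from the minimum at the reactant end of the path.

For the barrier itself, keeping the structures of the saddle point and of the minima on both sides as B3LYP-D3(BJ)/def2-SVP gave them, the barrier in electronic energy above the minimum at the reactant end of the path in the gas phase is 36.9 kcal/mol at B3LYP-D3(BJ)/def2-SVP, 37.8 kcal/mol at B3LYP/def2-SVP, 46.1 kcal/mol at M06-2X/def2-TZVP and 47.8 kcal/mol at ωB97M-V/def2-TZVP.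

What about the two ends of the path? Take the levels in the same order. The geometry's own level yields a reaction energy in electronic energy between the minima at the two ends of the path at B3LYP-D3(BJ)/def2-SVP in the gas phase that comes to 6.5 kcal/mol. With the dispersion term left out, you get a reaction energy in electronic energy between the minima at the two ends of the path at B3LYP/def2-SVP//B3LYP-D3(BJ)/def2-SVP in the gas phase that comes to 4.1 kcal/mol. Next in line stands a reaction energy in electronic energy between the minima at the two ends of the path at M06-2X/def2-TZVP//B3LYP-D3(BJ)/def2-SVP in the gas phase that comes to 10.9 kcal/mol. The fourth value is a reaction energy in electronic energy between the minima at the two ends of the path at ωB97M-V/def2-TZVP//B3LYP-D3(BJ)/def2-SVP in the gas phase that comes to 12.5 kcal/mol.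

Now the shifts against the geometry's own level. As for dispersion, at B3LYP-D3(BJ)/def2-SVP, in electronic energy, the D3(BJ) dispersion term moves the barrier, counted from the minimum at the reactant end of the path, by 0.8 kcal/mol, which counts as about the same. Then the two single points in the triple-zeta basis, one at a time. Going from B3LYP-D3(BJ)/def2-SVP to M06-2X/def2-TZVP//B3LYP-D3(BJ)/def2-SVP, in electronic energy in the gas phase, raises the barrier, counted from the minimum at the reactant end of the path, by 9.2 kcal/mol. Going from B3LYP-D3(BJ)/def2-SVP to ωB97M-V/def2-TZVP//B3LYP-D3(BJ)/def2-SVP, in electronic energy in the gas phase, raises the barrier, counted from the minimum at the reactant end of the path, by 10.8 kcal/mol.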